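`C1CCCCN1c1nc2nc(ccc2[c:4](c1)[Cl:7])N.c1cc[n-:2]n1`

Does C4 hold both N2 and Cl7 at the transition state of `C1CCCCN1c1nc2nc(ccc2[c:4](c1)[Cl:7])N.c1cc[n-:2]n1>>C1CCCN(C1)c1c[c:4](c2c(n1)nc(cc2)N)-[n:2]1nccc1.[Cl-:7]`? In kind, the step is an attack of an anion on an aromatic carbon that bears a halogen. The substrate consists of two fused six-membered rings, each with one ring nitrogen, and those two nitrogens stand on the same fusion carbon. One ring carries an amino group on the carbon beside its nitrogen; the other carries a piperidine ring, attached through the piperidine nitrogen, on the carbon beside its own ring nitrogen. The chlorine-bearing carbon C4 has a fusion carbon on one side and a ring carbon with a hydrogen on the other. The pyrazolide is a five-membered ring with two adjacent nitrogens and one formal negative charge. The drawing places that charge on N2. Two bonds change at C4: C4-N2 forms and C4-Cl7 breaks. The product side holds a neutral fused system with N2 on C4, and a chloride anion.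

How long are these two bonds at the saddle point? The substrate has a C4-Cl7 separation of 1.74 Å at the reactant end. The computed geometry then shows lengths of 2.01 Å for C4-N2 and 1.78 Å for C4-Cl7 at the saddle. Set beside these stands a C4-N2 distance of 1.42 Å at the product end.

What do the bond orders say about C4? Bonding comes next: the charges and the Wiberg bond orders stem from GFN2-xTB. The calculation assigns a bond order of 0.35 for C4-N2 in the transition structure, beside a bond order of 0.91 for C4-Cl7. Which partner gives electrons to the other? The pyrazolide has given up charge at the saddle point, and the substrate has taken up charge at the transition state.

What is the barrier, and where does the step end? Energies need a convention: values are gas-phase free energy (low modes treated after Grimme, 1 atm and 298 K), measured from the complex of the two partners, unless said otherwise. The neural network potential OrbMol v2 supplied energies and coordinates. The step comes out with a 12.3 kcal/mol barrier. For the step as a whole, the calculation finds a reaction energy of -38.6 kcal/mol, between the path's two minima, the products lying together as one complex. The path was followed from one initial conformer. The potential was fitted to ωB97M-V in def2-TZVPD. To match DFT on like steps, the energy of the saddle point was lowered by three tenths of a kcal/mol.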